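`CO[CH:5]=[C:6]=O.COC(=O)OC[CH:9]=[O:8]`

The bonds to be made and broken lie among the labelled atoms C5, C6, O8 and C9 of `CO[CH:5]=[C:6]=O.COC(=O)OC[CH:9]=[O:8]>>COC(=O)OC[C@@H:9]1[C@H:5](OC)[C:6](=O)[O:8]1`.

As drawn, from left to right, this step is a [2+2] cycloaddition of a ketene with a carbonyl compound to a beta-lactone.

Two molecules stand on the left. One is methoxyketene, `CO[CH:5]=[C:6]=O`: C5 carries a methoxy group and one hydrogen and is double-bonded to C6, which is double-bonded in turn to its own oxygen. The other is an aldehyde, `COC(=O)OC[CH:9]=[O:8]`: C9 carries one hydrogen and a methylene group and is double-bonded to O8, and the methylene carbon bears the oxygen of a methyl carbonate group. One molecule stands on the right, `COC(=O)OC[C@H]1OC(=O)[C@H]1OC`, with a four-membered ring.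

The new bonds are C5-C9 and C6-O8. No atom leaves its partner as drawn: C5-C6 drops to a single bond, and C9-O8 drops to a single bond. C6 is now the carbonyl carbon of the lactone, and O8 is its ring oxygen. C5 and C9 are neighbouring stereocentres, each drawn with a defined configuration, and each carries one hydrogen and its original substituent.

The comparison is of electronic energies in the gas phase; reaction energies are differences between the separate, relaxed molecules of the two sides; both levels are run on one set of geometries, from B3LYP-D3(BJ)/def2-SVP.

This step's reaction energy is -42.8 kcal/mol at B3LYP-D3(BJ)/def2-SVP and -36.7 kcal/mol at B3LYP-D3(BJ)/def2-TZVP, a shift of +6.1 kcal/mol.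

Over 383 counted steps of this class, the median shift is +6.3 kcal/mol, with eight of ten between +5.4 kcal/mol and +7.4 kcal/mol; among those counted, this step lies inside that span.

For a further step in this class, add 6.3 kcal/mol to its reaction energy at B3LYP-D3(BJ)/def2-SVP to estimate the one at B3LYP-D3(BJ)/def2-TZVP, with a margin of 1.1 kcal/mol, as far as that span reaches from the median; what the margin covers is the shift's spread among the counted steps, not the error of either level.

On this step: -42.8 kcal/mol plus 6.3 kcal/mol gives -36.5 kcal/mol; the calculation at B3LYP-D3(BJ)/def2-TZVP has -36.7 kcal/mol; the difference, 0.2 kcal/mol, is inside the margin.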